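Bonds have to be made and broken in this reaction: `C[B:6](C)[C@@H:4]1[CH:9]=[CH:2][CH:1]=[C:3]1c1cccc(F)c1>>C[B:6](C)[C@H:9]1[CH:4]=[C:3](c2cccc(F)c2)[CH:1]=[CH:2]1`. B6-C9 forms. B6-C4 breaks. As drawn, from left to right, this step is a [1,5]-sigmatropic shift of a boryl group around a cyclopentadiene ring. The reactant is a five-membered carbon ring with two double bonds as drawn, C9-C2 and C1-C3, joined through the single bond C2-C1. C4 is the one saturated ring carbon. It bears a hydrogen and the boron atom B6, and B6 also carries two methyl groups, which gives the boron three carbon neighbours in all. C4 has two ring neighbours. One is C3, which bears a phenyl ring with a fluorine in the meta position and has no hydrogen. The other is C9, which bears one hydrogen, as do C2 and C1. The boron ends up on C9, the neighbour without the aryl substituent. The double bonds of the ring change places: C9-C2 drops to a single bond, C1-C3 drops to a single bond, C4-C3 rises to a double bond and C2-C1 rises to a double bond. No bond to a hydrogen, to a methyl group or to the fluorophenyl ring is among those that change, and every ring hydrogen stays on its carbon. The product is another cyclopentadiene, `C[B:6](C)[C@@H:9]1[CH:2]=[CH:1][C:3](c2cccc(F)c2)=[CH:4]1`, in which C9 is the saturated ring carbon, bearing hydrogen and boron, and C4 is a doubly bonded ring carbon bearing hydrogen alone. The fluorophenyl ring stays on C3, with C4 now standing between C3 and C9. Geometries from B3LYP-D3(BJ)/def2-SVP; on them electronic energies in the gas phase, barriers from the reactant at its lowest located minimum. -1.1 kcal/mol: by so much this step's barrier moves from B3LYP-D3(BJ)/def2-SVP, 5.0 kcal/mol, to ωB97M-V/def2-TZVP, 3.9 kcal/mol. Of its class 44 steps are computed alike: for them that move has a median of -1.2 kcal/mol, and eight of ten lie between -2.3 kcal/mol and -0.5 kcal/mol: this step lies inside that span. What to allow for on a next step of this class computed alike: 1.1 kcal/mol around the barrier at B3LYP-D3(BJ)/def2-SVP with the class's median added, as in eight of ten or more of these steps. For this step too the sum came within the allowance: 3.8 kcal/mol, 0.1 kcal/mol from its barrier at ωB97M-V/def2-TZVP; taken as it is, the barrier at B3LYP-D3(BJ)/def2-SVP misses that at ωB97M-V/def2-TZVP by 1.1 kcal/mol; this step is one of the 44 steps counted.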